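How high is the barrier when a methyl radical adds to this ring, and how long is the forming bond at the saddle point?

Let us begin with a forecaster who could see the structures, the bonds that change, the level and the medium, and who had no number of the calculation. The reaction as drawn is `c1c(C(F)(F)F)c(ccc1)S(Nc1[cH:3][cH:5][c:6](Oc2c3c(cc(OC)c(c3)OC)ncc2)cc1F)(=O)=O.[CH3:2]>>[C:6]1(Oc2ccnc3cc(c(cc32)OC)OC)=CC(F)=C(NS(=O)(c2c(C(F)(F)F)cccc2)=O)[CH:3][C@H:5]1[CH3:2]`.

As drawn, the step is an addition of a small carbon radical to a ring carbon of a six-membered aromatic ring.

Read the drawing slowly. In the product C2 is bonded to C5, a ring carbon that bears hydrogen in the reactant. C5 has two ring neighbours, C3 and C6, and C6 carries the oxygen that links the two ring systems. The one bond that forms is C5-C2.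

Now follow the forecaster's thinking. The forecaster reasoned that the new bond would be strong. It reasoned too that the lost aromatic stabilization would leave a real barrier. The forecaster expected the unpaired electron to spread over C3, C6 and the fluorine-bearing carbon. The oxygen on C6 and the fluorine could then offer some lone-pair stabilization. The forecaster judged that polar effects would be small for a nearly neutral methyl radical. It reasoned from the barrier that an unsubstituted benzene ring would present to methyl. The substituents, the extended delocalization and the dispersion attraction to this large molecule should lower that figure a little. The forecaster argued that an energy with no zero-point correction would stay fairly low. The forecaster concluded with a single value for the barrier on those grounds. It expected the transition state to come early. The forecaster inferred that C5-C2 would remain long there.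

Now we can turn to the calculation. The origin of both geometries and energies is OrbMol v2, a neural network potential. From here on, barriers start from the separate molecules, as gas-phase electronic energy.

Let us take the height you asked about. The addition at C5 has a barrier of 7.7 kcal/mol. The blind guess of 7.0 kcal/mol for the barrier turned out 0.7 kcal/mol too low. The path started from one starting conformer.

The two sides of the drawn equation differ as well, and the step has a -17.4 kcal/mol reaction energy between the separate, relaxed molecules of both sides.

Next comes the geometry. C5-C3 and C6-C5 are ring bonds of the aromatic ring in the reactant, and both are drawn as single bonds in the product. The computation finds C5-C3 measuring 1.38 Å at the reactant end and C6-C5 measuring 1.39 Å at the reactant end. Beside these stand C5-C3 measuring 1.41 Å at the transition state and C6-C5 measuring 1.41 Å at the saddle point. The third picture has C5-C3 at 1.50 Å in the path's last minimum and C6-C5 measuring 1.50 Å at the product end of the path.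

That leaves the bond you asked about. The optimised structures show a C5-C2 length of 1.54 Å at the end of the path and C5-C2 measuring 2.18 Å at the saddle. The guess of 2.29 Å for C5-C2 proved 0.11 Å too long. The potential stands in for ωB97M-V with def2-TZVPD. A shift fitted to DFT on like steps raised the energy of the separated reactants by four tenths of a kcal/mol.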